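`C[N+:8](C)([O-:9])[CH2:1]/[CH:4]=[CH:7]/C1CC1>>C[N:8](C)[O:9][C@@H:7](C1CC1)[CH:4]=[CH2:1]`

`C[N+:8](C)([O-:9])[CH2:1]/[CH:4]=[CH:7]/C=O>>C[N:8](C)[O:9][C@H:7](C=O)[CH:4]=[CH2:1]`

Taken from left to right as drawn, each of the two reactions is a [2,3]-Meisenheimer rearrangement of an allylic amine oxide.

One group separates the two structures: the cyclopropyl member has a cyclopropyl ring on C7, and the formyl member has a formyl group there. On the left-hand side of each reaction stands the amine oxide. Its nitrogen N8 bears a formal positive charge, two methyl groups, the negatively charged O9 and the methylene carbon C1; C1 is joined to C4, and C4 is joined to C7 by a double bond. On the right-hand side stands an uncharged molecule in which N8 is bonded to O9, O9 to C7, and C7 to a vinyl group made up of C4 and C1. In both reactions the right-hand side has the new bond C7-O9, and C1-N8 is gone. C4-C1 rises to a double bond, and C7-C4 drops to a single bond. The changed group sits directly on C7, an atom whose bonds change, on each side of each reaction. On the left-hand side C7 is one end of the double bond; on the right-hand side it is the carbon bearing O9 and the vinyl group.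

Which member has the lower, that is the more negative, reaction energy is said only for differences above 1.0 kcal/mol; a reaction energy is, for both members, the difference between the reactant and the product, each at its lowest located minimum, left-hand side subtracted from right-hand side; in the solvent model no structure is relaxed again: reactants and products stand as optimised in the gas phase; the reaction energies compared are electronic ones, from the single level B3LYP-D3(BJ)/def2-SVP.

For the reaction energy in the gas phase the calculation returns -14.2 kcal/mol for the cyclopropyl member and -9.8 kcal/mol for the formyl member; the difference comes to 4.4 kcal/mol, and the lower value belongs to the cyclopropyl member.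

In a conductor-like polarizable continuum model of acetonitrile, -7.6 kcal/mol is computed as the reaction energy of the cyclopropyl member, -1.6 kcal/mol as that of the formyl member; the difference comes to 6.0 kcal/mol, and the lower value belongs to the cyclopropyl member.

Subtracting the cyclopropyl member's reaction energy from the formyl member's gives the energy of a formal exchange: the formyl member's reaction forwards, the cyclopropyl member's backwards.

Between the gas phase and the conductor-like model of acetonitrile the shifts in reaction energy are +6.6 kcal/mol for the cyclopropyl member, +8.2 kcal/mol for the formyl member; that takes the difference from +4.4 kcal/mol to +6.0 kcal/mol: a change of 1.6 kcal/mol.

Within the class (128 counted pairs from 81 reactions), 0.8 kcal/mol is the median size of a difference's change, 6.6 kcal/mol that of a reaction energy's shift; in eight pairs out of ten the change is 1.3 kcal/mol or less; 81 pairs can be ranked in the gas phase, and in the conductor-like model of acetonitrile the ranking is unchanged in 72, reversed in none and lost, as too close, in 9; this pair was itself counted for the class.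

If a further pair from the class is to be judged, estimate the difference in the conductor-like model of acetonitrile by the one in the gas phase; eight times out of ten the two lie within 1.3 kcal/mol; the ranking is kept in 72 of 81 ranked pairs; for a single reaction energy the median shift is 6.6 kcal/mol: at least twice a difference's 0.8 kcal/mol; the accuracy of the continuum model is not what these counts test.

This pair's own difference changes by 1.6 kcal/mol between the two settings, outside the rule's 1.3 kcal/mol; in the gas phase as in the conductor-like model of acetonitrile, the lower reaction energy belongs to the cyclopropyl member.

How often such an estimate holds was counted on some computed cases of the class; for further cases it may hold less often.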